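The reactant `OC[c:7]1[cH:6][c:9](O)[n:8]o1` is a five-membered ring that holds one oxygen and one nitrogen side by side. C7 is bonded to the ring oxygen, to C6 and to a hydroxymethyl group outside the ring. N8 is bonded to the same ring oxygen and to C9. C9 carries a hydroxyl group, and C6 carries a hydrogen.

Which bonds have to change? In the product `OC[C:7]12[CH:6]=[C:9](O)[N:8]1O2` every ring bond of the reactant is still drawn. C7-N8 forms across the ring. C7, the ring oxygen and N8 then make up a three-membered ring, and C7, C6, C9 and N8 make up a four-membered ring that shares the new bond with it. In the drawing, C7-C6 drops to a single bond, C9-C6 rises to a double bond and C9-N8 drops to a single bond.

What would one expect from the structures alone? The forecaster reasoned that no bond breaks, so the cost should be the lost delocalisation of the ring plus the price of two small fused rings. It thought that the hydroxymethyl group could give no real help. The forecaster judged that the effect of the hydroxyl group on C9 would cancel between the two ends of the path. A very high barrier was therefore expected. The forecaster argued that the delocalisation should be gone before the new bond gains any strength, so the transition state was expected late. It pictured the ring distortion and the bond formation as going together, so that the path would run in one stage.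

Two conventions are needed for following the path: energies are given in electronic energy at B3LYP-D3(BJ)/def2-SVP in the gas phase, unless something else is named, and a barrier is counted from the minimum at the reactant end of the path. As for the bonds, the bond orders are of Wiberg's kind, in the IAO basis and the charges are IAO charges.

Where do C7 and N8 stand near the start of the stretch? In the calculation, 6% into the stretch of the path in which the bonds change, the electronic energy at B3LYP-D3(BJ)/def2-SVP in the gas phase stands at 88.0 kcal/mol above the minimum at the reactant end of the path; C7-N8 is 1.93 Å long (bond order 0.21).

How high is the top? The saddle point stands for a 90.6 kcal/mol barrier in electronic energy above the minimum at the reactant end of the path at B3LYP-D3(BJ)/def2-SVP in the gas phase. Single-point energies on the same geometries yield an 86.8 kcal/mol barrier in electronic energy above the minimum at the reactant end of the path at ωB97M-V/def2-TZVP//B3LYP-D3(BJ)/def2-SVP in the gas phase. On the height, the blind forecast of 77.0 kcal/mol for the barrier in electronic energy above the minimum at the reactant end of the path at B3LYP-D3(BJ)/def2-SVP in the gas phase came out 13.6 kcal/mol too low.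

Where on the path does that top lie? The blind forecast that the transition state would be late does not hold: judged by how far the bond changes have come, the transition state is early.

The thing to look at next is the distance between C7 and N8 close to the product end, along with the energy there. At that end, 88% into the stretch of the path in which the bonds change, the electronic energy at B3LYP-D3(BJ)/def2-SVP in the gas phase stands at 78.4 kcal/mol above the minimum at the reactant end of the path; C7-N8 is 1.57 Å long (bond order 0.84).

What remains is the shape of the whole path. The blind forecast that the path would run in one stage holds: the path runs in one stage.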